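`Fc1ccc(-[c:4]2[n:7][n:1][n:3](-c3ccccc3)[n:8]2)cc1`

Notes on this step, read off the drawing. C4 carries a para-fluorophenyl ring and N3 carries an unsubstituted phenyl ring; both atoms belong to the central ring of the one reactant, `Fc1ccc(-c2nnn(-c3ccccc3)n2)cc1`. With labels, the step as drawn is `Fc1ccc(-[c:4]2[n:7][n:1][n:3](-c3ccccc3)[n:8]2)cc1>>Fc1ccc([C:4]#[N+:8][N-:3]c2ccccc2)cc1.[N:7]#[N:1]`. As drawn, from left to right, this step is a loss of dinitrogen from a 2-substituted tetrazole to a nitrile imine.

The left side is one molecule, and its central ring is five-membered, with one carbon and four nitrogens. Going round from C4, the ring atoms are N7, N1, N3 and N8, and N8 closes back onto C4. N3 has N1 and N8 as ring neighbours, while C4 has N7 and N8. N7 and N1 are bare ring nitrogens with no substituent, and the fluorine stands para to C4 on its ring. No formal charges are drawn on this side.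

The right side is two molecules. One is dinitrogen, `[N:7]#[N:1]`, made up of N7 and N1 with a triple bond drawn between them. The other is `Fc1ccc([C:4]#[N+:8][N-:3]c2ccccc2)cc1`, an open chain: the para-fluorophenyl ring on C4, a triple bond from C4 to N8, N8 joined to N3, and the phenyl ring on N3. N8 carries the formal plus charge and N3 the formal minus charge.

Two ring bonds break, C4-N7 and N3-N1. No pair of atoms that was apart on the left is bonded on the right. C4-N8 and N1-N7 are ring bonds on the left and triple bonds on the right.

All energies are electronic energies in the gas phase; the geometries come from B3LYP-D3(BJ)/def2-SVP and stay the same at both levels; reaction energies are differences between the separate, relaxed molecules of the two sides. This step's reaction energy is 22.5 kcal/mol at B3LYP-D3(BJ)/def2-SVP and 15.4 kcal/mol at B3LYP-D3(BJ)/def2-TZVP; the shift is -7.1 kcal/mol. In this class, with 274 steps counted, shifts run from -7.6 kcal/mol to -6.4 kcal/mol in eight cases of ten, with a median of -7.1 kcal/mol; this step is among those counted and lies inside that span. With a further step of this class in hand, the estimate of the reaction energy at B3LYP-D3(BJ)/def2-TZVP is the value at B3LYP-D3(BJ)/def2-SVP less 7.1 kcal/mol, with a margin of 0.7 kcal/mol, as far as that span reaches from the median; that margin is on the change of level alone. Worked on this step, 22.5 kcal/mol less 7.1 kcal/mol makes 15.4 kcal/mol: the value at B3LYP-D3(BJ)/def2-TZVP, to the tenth.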